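A: The forecaster could see the structures, the bonds that change, the level and the medium. It could see no computed energy, length, bond order or charge. The reaction as drawn is `N#C[C:3]1=[C:6](Br)[C@@H:7]2O[C@H:8]1[CH:1]=[CH:2]2>>N#C[c:3]1[c:6](Br)[cH:7]o[cH:8]1.[CH:2]#[CH:1]`.

B: Read me the left side before we name anything.

A: An oxygen bridges C7 and C8. C7 is joined to C6 and to C2, and C8 is joined to C3 and to C1. There is a double bond between C3 and C6 and another between C1 and C2. The cyano group sits on C3, and the bromine sits on C6. On the right side, C3, C6, C7, C8 and the oxygen form a five-membered ring, and C1 and C2 have left as the alkyne. Two bonds break, C7-C2 and C8-C1.

A: The step drawn here, read from left to right, is a retro-Diels-Alder loss of an alkyne from a 7-oxanorbornadiene to a furan.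

B: What did the forecaster make of the two breaking bonds?

A: The forecaster pictured both of them stretched at the transition state. It judged the cyano group to be the stronger pi acceptor. It expected C8-C1 to be marginally longer than C7-C2 at the transition state.

B: And where along the path would that point lie?

A: The forecaster reasoned that such stretched bonds would mark a point between reactant and separated products, so it expected a central transition state.

B: What about the height of the climb?

A: The forecaster reasoned that the departing alkyne should offer little stabilization to the partly broken bonds.

B: Then let us go to the calculation, starting with C7-C2.

A: The calculation has a C7-C2 distance of 1.55 Å at the reactant end of the path and a C7-C2 distance of 2.20 Å at the transition state. The forecast of 2.15 Å for C7-C2 turned out 0.05 Å too short, which counts as a hit.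

B: And the bond on the cyano side?

A: The optimised structures show a C8-C1 distance of 1.55 Å at the reactant end of the path and a C8-C1 distance of 2.13 Å at the transition state. The forecast of 2.20 Å for C8-C1 turned out 0.07 Å too long, which counts as a hit.

B: How do the two stand against each other?

A: C7-C2 at the transition state, 2.20 Å, is longer than C8-C1, 2.13 Å. The blind forecast that C8-C1 would be the longer of the two does not hold.

B: Now the energy. How high is the climb?

A: Energies are given in electronic energy at ωB97M-V/def2-TZVP//B3LYP-D3(BJ)/def2-SVP in the gas phase and a barrier is counted from the minimum at the reactant end of the path, unless something else is named. The calculation gives a barrier of 43.3 kcal/mol above the minimum at the reactant end of the path, in electronic energy at ωB97M-V/def2-TZVP//B3LYP-D3(BJ)/def2-SVP in the gas phase. The blind forecast of 31.0 kcal/mol for the barrier in electronic energy above the minimum at the reactant end of the path at ωB97M-V/def2-TZVP//B3LYP-D3(BJ)/def2-SVP in the gas phase turned out 12.3 kcal/mol too low.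

B: And the balance of the whole step?

A: The step comes with a 16.8 kcal/mol reaction energy between the minima at the two ends of the path, in electronic energy at ωB97M-V/def2-TZVP//B3LYP-D3(BJ)/def2-SVP in the gas phase.

B: What happens to the electrons at the departing carbons?

A: Charges are IAO charges and bond orders are Wiberg bond orders in the IAO basis, at B3LYP-D3(BJ)/def2-SVP. The calculation pairs C1 with a charge of -0.15 e at the reactant end of the path with C1 with a charge of -0.21 e at the transition state. The other end of the alkyne has C2 with a charge of -0.15 e at the reactant end of the path and C2 with a charge of -0.20 e at the transition state.

B: Does the path pause anywhere on its way?

A: The path runs in one stage.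

B: So what do the bonds look like at the top?

A: The breaking pair shows a C7-C2 bond order of 0.36 at the transition state and a C8-C1 bond order of 0.40. The bond order of C7-C2 at the transition state, 0.36, and that of C8-C1, 0.40, are about the same. The ring carries a C7-C6 bond order of 1.31 at the transition state and a C3-C8 bond order of 1.24, beside a C6-C3 bond order of 1.41. The departing unit has a C1-C2 bond order of 2.50.

B: How far have the breaking bonds come?

A: C7-C2 has covered 63% of the way to its product bond order. Likewise, C8-C1 has covered 59% of the way to its product bond order. The two breaking bonds have made 61% of their change in bond order on average, and the calculation assigns a synchronicity of 0.97 at the transition state. The blind forecast that the transition state would be central does not hold: this is a late transition state.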